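Both molecules on the left of `O=[C:5]=[CH2:3].ClC=[C:4]=[O:8]>>O=[C:5]1[CH2:3]/[C:4](=C/Cl)[O:8]1` carry a cumulated carbon-carbon-oxygen unit, and they differ in the group beside the central carbon. The step drawn here, read from left to right, is a [2+2] cycloaddition of two ketenes to a 4-alkylidene beta-lactone (the diketene type). In the unsubstituted ketene, the central carbon C5 has a methylene end, C3, beside it. In the chlorinated ketene, the central carbon C4 bears the oxygen O8, and the carbon beside C4 carries one chlorine and one hydrogen. The product is one molecule with a four-membered ring. Its ring atoms come in pairs: C3 and C5 from the unsubstituted ketene, C4 and O8 from the chlorinated one. C3-C4 and C5-O8 are the new bonds, one at each junction of the pairs. No drawn bond is gone outright: C3-C5 drops to a single bond, and C4-O8 drops to a single bond. The carbon bearing the chlorine is joined to C4 by an exocyclic double bond, with the chlorine drawn trans to C3. The level is B3LYP-D3(BJ)/def2-SVP in the gas phase, for geometries and harmonic frequencies too; in this class two molecules become one; a reaction energy here is the product side's energy less the reactant side's, taken between the separate, relaxed molecules of the two sides; free energies are for ideal gases at 298.15 K, each species at 1 atm. This step's reaction energy is -32.7 kcal/mol in electronic energy and -15.5 kcal/mol in free energy: a correction of +17.2 kcal/mol. The entropy term alone comes to +13.5 kcal/mol: the product is one molecule where two moved and turned freely, and that motion is now vibration; the rest of the correction, +3.7 kcal/mol, is zero-point energy and thermal enthalpy. Over all 22,021 computed steps in which two molecules become one, whatever their class, none larger than 28 non-hydrogen atoms, the middle one of the corrections is +18.1 kcal/mol; four in five stay between +16.1 kcal/mol and +19.7 kcal/mol; for a similar step of a class not counted here: add 18.1 kcal/mol to its electronic reaction energy; margin 2.0 kcal/mol. That count is mostly of cycloadditions, though, and a whole class of any kind can lie outside its margin, often at about 15 kcal/mol. Within the class, over 134 counted steps, the correction has its median at +17.4 kcal/mol; +16.9 kcal/mol to +18.1 kcal/mol holds four of five; the step told here stands inside that range. For a further step of the class: add 17.4 kcal/mol to its electronic reaction energy to obtain the one in free energy; margin 0.7 kcal/mol, that range's farthest reach from its median; a margin here is on the correction alone, not on the reaction energy's own accuracy. Here the rule by the count of molecules yields -14.6 kcal/mol and the calculation -15.5 kcal/mol: a gap of 0.9 kcal/mol, inside that rule's margin of 2.0 kcal/mol. The class's rule yields -32.7 kcal/mol plus 17.4 kcal/mol, that is -15.3 kcal/mol, and leaves 0.2 kcal/mol to the computed -15.5 kcal/mol: inside the class's margin of 0.7 kcal/mol; here the class's rule comes nearer.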